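What bonds have to be made and broken in `COC(OC)[C:5]#[C:4][CH2:1][N+:8](C)(C)[O-:7]>>COC(OC)[C:5](=[C:4]=[CH2:1])[O:7][N:8](C)C`, and what margin belongs on a further step of its class? The step drawn here, read from left to right, is a [2,3] shift of propargylamine N-oxides to O-allenyl hydroxylamines. C5-O7 has to be made and C1-N8 has to be broken. The reactant `COC([C:5]#[C:4][CH2:1][N+:8](C)(C)[O-:7])OC` is a neutral molecule with two formal charges: N8 carries the plus charge and bears two methyl groups, O7 and the methylene carbon C1. O7 is bonded to N8 alone and carries the minus charge. C1 links N8 to the alkyne carbon C4, and C4 is triply bonded to C5, which bears a dimethoxymethyl group. In the product `[CH2:1]=[C:4]=[C:5]([O:7][N:8](C)C)C(OC)OC` the formal charges are gone. O7 is bonded to C5 and to N8, and N8 is a neutral amine nitrogen with two methyl groups and O7 as its three partners. C4-C1 rises to a double bond in the same step. C5-C4, drawn triple in the reactant, is drawn double in the product. C1 is a methylene end, C4 the central carbon of an allene, and C5 the allene carbon bearing both O7 and the dimethoxymethyl group. The comparison is of electronic energies in the gas phase; reaction energies are differences between the reactant and the product, each at its lowest located minimum; both levels are run on one set of geometries, from B3LYP-D3(BJ)/def2-SVP. For this step the calculation gives a reaction energy of -22.9 kcal/mol at B3LYP-D3(BJ)/def2-SVP and of -16.5 kcal/mol at B3LYP-D3(BJ)/def2-TZVP: a shift of +6.4 kcal/mol. Over 36 counted steps of this class, shifts run from +4.1 kcal/mol to +6.2 kcal/mol in eight cases of ten, with a median of +4.8 kcal/mol; this step is among those counted and lies over that span. For a further step in this class, the class's rule gives that step's reaction energy at B3LYP-D3(BJ)/def2-TZVP as the one at B3LYP-D3(BJ)/def2-SVP plus 4.8 kcal/mol; 1.4 kcal/mol is the margin, that span's farthest reach from its median; what the margin covers is the shift's spread among the counted steps, not the error of either level. On this step: -22.9 kcal/mol plus 4.8 kcal/mol gives -18.1 kcal/mol, against -16.5 kcal/mol at B3LYP-D3(BJ)/def2-TZVP, a gap of 1.6 kcal/mol, outside the margin; if the 4.8 kcal/mol is left out, the gap comes to 6.4 kcal/mol.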